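`O=[C:3]1[CH2:7][C@@H:2](C2CC2)[O:6]1`

Four bonds change in this reaction, C7-C2, O6-C3, C7-C3 and C2-O6: `O=[C:3]1[CH2:7][C@@H:2](C2CC2)[O:6]1>>O=[C:3]=[CH2:7].C1CC1[CH:2]=[O:6]`.

Start with the reactant, `O=[C:3]1[CH2:7][C@@H:2](C2CC2)[O:6]1`. It is a lactone with a ring of four atoms: C3, C7, C2 and O6, in that order around the ring, with O6 closing back onto C3. C3 is the carbonyl carbon; its carbonyl oxygen stands outside the ring and carries no label. C7 is the methylene carbon. C2 bears one hydrogen and the cyclopropyl group, and it is the stereocentre of the molecule. O6 is the ring oxygen, joined to C3 on one side and to C2 on the other.

What has to happen? C7-C2 breaks. O6-C3 breaks. These two bonds stand opposite each other in the ring. Cutting both leaves two fragments, each with two of the ring atoms: C3 with C7, and C2 with O6. C7-C3 rises to a double bond. C2-O6 rises to a double bond. That is the whole list of changes: nothing forms between atoms that were apart in the reactant, and no hydrogen moves. C7 keeps its two hydrogens and C2 keeps its one.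

The fragment of C3 and C7, with the carbonyl oxygen still on C3, is the ketene `C=C=O`. The fragment of C2 and O6, with the cyclopropyl group still on C2, is the aldehyde `[O:6]=[CH:2]C1CC1`. The ring of three carbons in the cyclopropyl group stands intact on both sides of the arrow. C2 is a stereocentre in the reactant and a carbonyl carbon in the aldehyde, with no stereochemistry left. One molecule goes in and two come out. The open question for my notes is how high the barrier to this cleavage is.

No structure was relaxed in a solvent: each number there rests on single points at the gas-phase geometries and is set against the gas phase; energies are electronic, at B3LYP-D3(BJ)/def2-SVP, the barrier counted from the minimum at the reactant end of the path; 0.5 kcal/mol or less counts as about the same. In the calculation, the cleavage of the lactone ring has a barrier of 52.5 kcal/mol in the gas phase. With the conductor-like model, acetonitrile raises the barrier by 0.7 kcal/mol; toluene raises it by 0.4 kcal/mol: the second counts as about the same as in the gas phase. With SMD, acetonitrile raises the barrier by 1.1 kcal/mol; toluene raises it by 0.9 kcal/mol. For each solvent the two continuum models, the conductor-like one and SMD, give barriers within 0.5 kcal/mol of each other. By charge is meant the IAO charge. The labelled atoms are the ring atoms of the lactone as drawn, C2, C3, C7 and O6, and the bonds that change at them are C7-C2 and O6-C3, which break, and C7-C3 and C2-O6, which rise to double bonds. Signs aside, the labelled atoms bear 0.24 e more charge at the transition state than at the reactant end of the path. Of every 100 steps computed alike whose labelled atoms bear over 0.10 e more charge, signs aside, at the transition state, acetonitrile in the conductor-like model lowers the barrier in 64, leaves it about the same in 20 and raises it in 16: this step is one of the 16 with the higher barrier; in SMD acetonitrile raises this step's barrier.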